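`N[C:1](=O)[OH:4].C[CH:5]=[CH2:2]`

The bonds to be made are C2-C1 and C5-O4, and the bond to be broken is C1-O4, in the reaction `N[C:1](=O)[OH:4].C[CH:5]=[CH2:2]>>C[C@H:5]([OH:4])[CH2:2][C:1](N)=O`. The steps classed with this one are steps that start from two molecules, taken from a public data set and computed anew; they share one pattern of bonds with it: a carbon-carbon bond forms, a carbon-oxygen bond forms, a carbon-oxygen bond breaks and a carbon-carbon double bond becomes a single bond. For the class it counts which bonds change and which of them share an atom, nothing else in the molecules; no member has more than 10 non-hydrogen atoms. One reactant is carbamic acid, `N[C:1](=O)[OH:4]`: C1 is a carbonyl carbon that carries an amino group and the hydroxyl oxygen O4, which bears one hydrogen. The other reactant is propene, `C[CH:5]=[CH2:2]`: C5 carries the methyl group and one hydrogen, and C2 is the methylene end with two hydrogens, joined to C5 by the double bond. The two ends of that double bond meet the two atoms of the C1-O4 bond: the methylene end C2 bonds to the carbonyl carbon C1, and the methyl-bearing C5 bonds to the oxygen O4. C1-O4 breaks, and C5-C2 drops to a single bond. At the saddle point the reacting atoms C1, C2, C5 and O4 form a ring of four atoms. The product is a hydroxy amide, `C[C@H:5]([OH:4])[CH2:2][C:1](N)=O`: C1 bears C2 where O4 stood, and C5, a stereocentre as drawn, now bears the hydroxyl group. On geometries from B3LYP-D3(BJ)/def2-SVP throughout: electronic energies in the gas phase, with barriers from the separated molecules. This step's barrier reads 60.4 kcal/mol at B3LYP-D3(BJ)/def2-SVP and 63.4 kcal/mol at ωB97M-V/def2-TZVP, a move by +3.0 kcal/mol. In its class, 179 steps computed alike, the same change comes to +5.3 kcal/mol in the median and to between +2.7 kcal/mol and +9.2 kcal/mol in eight of ten: this step lies inside that span. Take the barrier at B3LYP-D3(BJ)/def2-SVP of a next step computed alike and add the median of its class; the barrier at ωB97M-V/def2-TZVP should lie within 3.9 kcal/mol of that: the sum lay that near in eight of ten or more of the steps counted. With nothing added this step's barrier at B3LYP-D3(BJ)/def2-SVP lies 3.0 kcal/mol from the one at ωB97M-V/def2-TZVP; the class's median brings it to 65.7 kcal/mol, which is 2.3 kcal/mol off: within the allowance. This step belongs to the 179 steps counted.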